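`C[N+:2]([C-:5](Cl)[CH:1]=[CH2:6])=[CH2:8]>>C[N:2]1[C:5](Cl)=[CH:1][CH2:6][CH2:8]1`

`C[N+:2]([C-:5](c1ccccc1)[CH:1]=[CH2:6])=[CH2:8]>>C[N:2]1[C:5](c2ccccc2)=[CH:1][CH2:6][CH2:8]1`

Each of the two reactions drawn here, read from left to right, is a 1,5-electrocyclisation of a C-vinyl azomethine ylide.

The single change between the two structures is the group on C5: a chlorine atom in the chloro member, a phenyl ring in the phenyl member. The rest of the two reactants is identical. Each holds an open chain of five atoms, C8, N2, C5, C1 and C6, with a methyl group as a further substituent on N2. C8 is a methylene end joined to N2 by a double bond. N2 bears the formal positive charge and C5 the formal negative charge. C1 and C6 make up the vinyl group on C5, with C6 as its methylene end. In both reactions one new bond is drawn: C8-C6 forms, and no bond breaks. C5-C1 rises to a double bond. N2-C8 drops to a single bond. C1-C6 drops to a single bond. The varied group stands on an atom of the chain that takes no new partner: C5 lies two bonds from C8 through N2 and two bonds from C6 through C1. The products are neutral five-membered rings of N2, C5, C1, C6 and C8, still carrying the methyl group on N2 and the varied group on C5.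

Both levels are asked on one set of geometries, optimised at B3LYP-D3(BJ)/def2-SVP; gaps of 1.0 kcal/mol or less are left uncalled; electronic energy and the gas phase hold for every barrier here; both members' barriers are counted from the reactant at its lowest located minimum.

The chloro member's barrier stands at 12.1 kcal/mol and the phenyl member's at 10.5 kcal/mol at B3LYP-D3(BJ)/def2-SVP: the phenyl member has the lower one, by 1.6 kcal/mol.

At B3LYP-D3(BJ)/def2-TZVP the barrier is 12.9 kcal/mol for the chloro member and 10.9 kcal/mol for the phenyl member; the gap is 2.0 kcal/mol, and the lower barrier is the phenyl member's.

The chloro member's barrier moves by +0.8 kcal/mol from B3LYP-D3(BJ)/def2-SVP to B3LYP-D3(BJ)/def2-TZVP, the phenyl member's by +0.4 kcal/mol: the gap (the phenyl member's barrier less the chloro member's) goes from -1.6 kcal/mol to -2.0 kcal/mol and so moves by 0.4 kcal/mol.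

Across 123 counted pairs of 79 reactions in this class, by size, the median move is 0.7 kcal/mol for a barrier and 0.2 kcal/mol for a gap, and eight gaps of ten move by 0.4 kcal/mol or less; the order that is called at B3LYP-D3(BJ)/def2-SVP, in 61 pairs, stands at B3LYP-D3(BJ)/def2-TZVP in 55, is turned round in none and is too close to call in 6; this pair is one of those counted.

With a further pair of the class in view, the gap at B3LYP-D3(BJ)/def2-SVP stands for the gap at B3LYP-D3(BJ)/def2-TZVP, give or take 0.4 kcal/mol in eight cases of ten; a single barrier is another matter: its median move, 0.7 kcal/mol, is at least twice the gap's, 0.2 kcal/mol; what is counted is how the change of level carries through a pair, not the error of either level.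

For this pair the gap's move is 0.4 kcal/mol: within the 0.4 kcal/mol of eight in ten; the order of the two holds, with the phenyl member the lower at B3LYP-D3(BJ)/def2-SVP as at B3LYP-D3(BJ)/def2-TZVP.

How often such an estimate holds was counted on some computed cases of the class; for further cases it may hold less often.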